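Notes to self, groups at the reacting atoms to begin with. The step as drawn: `[CH:9]#[N+:5][S-:1].CC(=O)O[C:4]1=[CH:3]CCCC1>>CC(=O)O[C@:4]12CCCC[C@H:3]1[CH:9]=[N:5][S:1]2`. In the small molecule, C9 bears a single hydrogen and a triple bond to N5, and S1 is the end atom on the far side of N5, with the formal plus charge on N5 and the formal minus charge on S1. The other molecule is a cyclohexene ring carrying an acetate ester through oxygen. C4 holds that ester oxygen and a ring methylene, and C3 holds one hydrogen and a ring methylene, with a double bond joining C3 and C4. As drawn, from left to right, this step is a 1,3-dipolar cycloaddition of a nitrile sulfide to an alkene.

On the right stands one neutral bicyclic molecule: a ring of five atoms fused to a ring of six carbons, the two rings sharing one bond. The new ring runs C4, S1, N5, C9, C3 and back to C4. Two bonds form: C9-C3 and S1-C4. C3-C4 drops to a single bond and is the shared bond of the two rings. C9-N5 is drawn triple on the left and double on the right. No connection between atoms is gone on the product side. N5 and S1 carry no formal charge there. C4 now holds the ester oxygen, S1, C3 and a ring methylene, and C3 holds one hydrogen, C9, C4 and a ring methylene. Both C3 and C4 are drawn as stereocentres.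

A reaction energy is the difference between the separate, relaxed molecules of the two sides; the comparison is of electronic energies in the gas phase; both levels are run on one set of geometries, from B3LYP-D3(BJ)/def2-SVP. This step's reaction energy is -46.2 kcal/mol at M06-2X/def2-TZVP and -52.3 kcal/mol at ωB97M-V/def2-TZVP, a shift of -6.1 kcal/mol. Among the 792 steps counted for this class, the shift has a median of -6.0 kcal/mol, eight of ten from -6.6 kcal/mol to -5.3 kcal/mol; this step, one of those counted, lies inside that span. With a further step of this class in hand, take 6.0 kcal/mol off its reaction energy at M06-2X/def2-TZVP to estimate the one at ωB97M-V/def2-TZVP, allowing 0.7 kcal/mol (how far that span reaches from its median); such a margin covers the move from one level to the other and says nothing of the error left at the second. For this step the rule yields -46.2 kcal/mol less 6.0 kcal/mol, that is -52.2 kcal/mol; the value computed at ωB97M-V/def2-TZVP is -52.3 kcal/mol; the two values lie 0.1 kcal/mol apart, inside the margin.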